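Which bonds have to be made and broken in `CC(C)C[C:7](=O)[C@:6]1(C)[CH:1]=[CH:4][CH:3]=[CH:2]1>>CC(C)C[C:7](=O)[C@H:1]1[C:6](C)=[CH:2][CH:3]=[CH:4]1`, and what does each reacting atom bear on the two sides of the arrow?

As drawn, from left to right, this step is a [1,5]-sigmatropic shift of an acyl group around a cyclopentadiene ring.

The bond to be made is C7-C1, and the bond to be broken is C7-C6. C7 is the carbonyl carbon of a ketone: it bears a doubly bonded oxygen and an isobutyl group, and both stay on it throughout the step. In the reactant its third bond goes to C6, the one saturated atom of the five-membered carbon ring. C6 bears a methyl group and C7, and its two ring neighbours are C1 and C2. The other four ring atoms, C1, C4, C3 and C2, each bear one hydrogen. Around them the drawn bonds alternate: C1-C4 and C3-C2 are double, and C4-C3 is single. C7 and C1 are both attached to C6 in the reactant, so the new bond joins two atoms that share a neighbour.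

Four ring bonds change their order in the same step. C1-C4 drops to a single bond, and C3-C2 drops to a single bond. C6-C2 rises to a double bond, and C4-C3 rises to a double bond.

In the product, C1 is the saturated ring atom: it bears C7, its hydrogen and its ring neighbours C6 and C4, four different groups. C6 is now a doubly bonded ring carbon that bears the methyl group.

Counted from the reactant at its lowest located minimum; in this class one molecule passes through the saddle point; all at B3LYP-D3(BJ)/def2-SVP in the gas phase, the geometries and harmonic frequencies too. Vibrations keep half a quantum each even at absolute zero: the zero-point energy; its change on the way to the saddle point goes into the barrier. 19.0 kcal/mol in electronic energy, 18.2 kcal/mol with zero-point energy: a correction of -0.8 kcal/mol. 145 reactions of the class are counted: their median correction is -1.0 kcal/mol, and four of five run from -1.5 kcal/mol to -0.8 kcal/mol. For a further reaction of the class: its electronic barrier less 1.0 kcal/mol, margin 0.5 kcal/mol: enough in at least four of five counted reactions. For this reaction the median correction gives 18.0 kcal/mol, the computed barrier 18.2 kcal/mol: a gap of 0.2 kcal/mol, inside the margin.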